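Bonds to make and break, by atom label, come straight off the drawing: `F[C:8]([CH:9]=[CH2:2])=[CH2:3].O=C/[CH:4]=[CH:7]/C(F)(F)F>>O=C[C@H:4]1[CH2:2][CH:9]=[C:8](F)[CH2:3][C@@H:7]1C(F)(F)F`. As drawn, from left to right, this step is a Diels-Alder reaction. Two bonds form: C2-C4 and C3-C7. No atom leaves its partner outright, but each of C2-C9, C8-C3 and C4-C7 drops to a single bond, and C9-C8 rises to a double bond. On the reactant side, `[CH2:2]=[CH:9][C:8](=[CH2:3])F` is a four-carbon chain running C2, C9, C8, C3, with methylene ends at C2 and C3, one hydrogen on C9 and a fluorine on C8. Its partner `O=C/[CH:4]=[CH:7]/C(F)(F)F` is an alkene with a formyl group and one hydrogen on C4, and a trifluoromethyl group and one hydrogen on C7; those two groups are drawn trans about C4-C7. On the product side, `O=C[C@H:4]1[CH2:2][CH:9]=[C:8](F)[CH2:3][C@@H:7]1C(F)(F)F` is one ring of six carbons, running C4, C2, C9, C8, C3, C7 and back to C4. C2 and C3 are now its ring methylene carbons, the fluorine sits on an alkene carbon of the ring, and C4 and C7 are neighbouring stereocentres.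

Each reaction energy is taken between the separate, relaxed molecules of the two sides; the comparison is of electronic energies in the gas phase; one set of geometries, optimised at B3LYP-D3(BJ)/def2-SVP, serves both levels. This step's reaction energy reads -40.2 kcal/mol at B3LYP/def2-SVP and -49.6 kcal/mol at B3LYP-D3(BJ)/def2-SVP; the shift is -9.4 kcal/mol. Within the class, over 4,069 counted steps, the median shift is -9.3 kcal/mol and eight of ten fall between -11.3 kcal/mol and -7.7 kcal/mol; among those counted, this step lies inside that span. With a further step of this class in hand, its reaction energy at B3LYP/def2-SVP less 9.3 kcal/mol stands for the one at B3LYP-D3(BJ)/def2-SVP, with a margin of 2.0 kcal/mol, as far as that span reaches from the median; what the margin covers is the shift's spread among the counted steps, not the error of either level. This step by the rule: -40.2 kcal/mol less 9.3 kcal/mol comes to -49.5 kcal/mol, where B3LYP-D3(BJ)/def2-SVP gives -49.6 kcal/mol, a gap of 0.1 kcal/mol, inside the margin.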